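`FC/[C:7](=[O+:9]/[O-:5])[CH2:8]F`

Two fluorine-bearing carbon groups sit on C7 in the reaction as drawn, `FC/[C:7](=[O+:9]/[O-:5])[CH2:8]F>>FC/[C:7]([O:9][OH:5])=[CH:8]\F`. In the reactant, `[O-:5][O+:9]=[C:7](CF)[CH2:8]F`, C7 carries an unlabelled fluoromethyl group and the labelled carbon C8, and C8 is itself a fluoromethyl carbon: it holds one fluorine, one unnamed hydrogen and the named hydrogen H8. By connectivity the two groups on C7 are alike, and the labels alone mark the one that reacts. C7 is double-bonded to O9. O9 bears a formal positive charge, and O5, bonded to O9 and to nothing else, bears a formal negative charge.

As drawn, from left to right, this step is a 1,4-shift of a hydrogen from the syn alkyl group of a carbonyl oxide to its end oxygen.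

The atoms C8, C7, O9 and O5 form an unbranched chain of four in the reactant, and H8 moves from one end of that chain to the other. One bond breaks and one forms as drawn: H8-C8 breaks, and H8-O5 forms. The drawing also changes between the two atoms in the middle of the chain and the carbon next to them. C7-O9 drops to a single bond, and C8-C7 rises to a double bond. The two oxygens stay joined to each other, and both formal charges are gone from the product, `[OH:5][O:9]/[C:7](=[CH:8]/F)CF`, which is drawn neutral. In that product O5 carries the former H8 and O9 links O5 to C7, giving a hydroperoxy group on C7. C8 is now an alkene carbon, and it keeps its fluorine and its unnamed hydrogen. The fluorine therefore stands directly on the carbon from which H8 departs, in the reactant and in the product alike. The unlabelled fluoromethyl group stays on C7 throughout, and no bond of that group changes in the drawing. C7 thus bears the same fluoromethyl group at both ends of the step, while its other two neighbours, C8 and O9, exchange double and single bonds.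

Energies are electronic, at B3LYP-D3(BJ)/def2-SVP in the gas phase, counted from the minimum at the reactant end of the path; how far a bond has come means the share made of its change in Wiberg bond order between the path's two ends. 16.7 kcal/mol up to the saddle point, -18.3 kcal/mol from end to end of the path. At the saddle point H8-O5 measures 1.36 Å (bond order 0.37) and H8-C8 measures 1.35 Å (bond order 0.49). At the saddle point the two forming and breaking bonds have come 44% of their way on the mean; its class, 54 steps computed alike, has a median of 44%, with eight of ten from 42% to 48%: this step lies inside that span. Of these steps the half with a reaction energy of -17.3 kcal/mol or under has its saddle points at a median of 43%, the other half at 46%: 3 points apart, the more downhill half the less far along, but step by step the tie is weak (a correlation of +0.27 between reaction energy and progress; under +0.50): in this class the two halves do not part clearly; this step is of the more downhill half. Taken class by class, 167 classes computed alike: the classes' saddle points lie at a median of 26% in the third with the most downhill median reaction energies (-107.9 kcal/mol to -35.0 kcal/mol), 39% in the middle third, 51% in the third at the uphill end (-7.8 kcal/mol to +38.4 kcal/mol); this step's class, at -17.3 kcal/mol, belongs to the middle third; for related steps textbooks know this direction, the more downhill the earlier the saddle point, as the Hammond postulate. In this step's class the bonds have come within 4 points of the class's median in eight of ten or more of the steps: so much to allow for on a next step of the class.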